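`[H]/N=[CH:8]/[N:2]=[C:3](O)O`

Which bonds change in this step, and how high is its barrier?

Start with the ring in which the bonds change: at the saddle point C3, N2, C8 and H8 make up a ring of four atoms, in the reaction `[H]/N=[CH:8]/[N:2]=[C:3](O)O>>N=[C:8]=[N:2][CH:3](O)O`. What changes in this step is this: a carbon-hydrogen bond forms, a carbon-hydrogen bond breaks, a carbon-nitrogen single bond becomes a double bond and a carbon-nitrogen double bond becomes a single bond; the class of this step holds steps that start from one molecule, taken from two public data sets and computed anew, that share one pattern of such changes with it. Membership goes by the changing bonds and by which of them share an atom, not by what else the molecule bears; the largest member has 8 non-hydrogen atoms.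

The reactant is an open chain. At one end stands a nitrogen that bears one hydrogen and is doubly bonded to C8. C8 bears H8 as its only hydrogen and is singly bonded to N2. N2 carries no hydrogen and is doubly bonded to C3, which bears two hydroxyl groups and no hydrogen. C3 lies two bonds from C8, through N2. Within this one molecule C8-H8 breaks and C3-H8 forms. In the same step C8-N2 rises to a double bond and C3-N2 drops to a single bond. The product is `N=[C:8]=[N:2][CH:3](O)O`: C8 now bears no hydrogen and stands between two double bonds, one to N2 and one to the end nitrogen, while C3 is a saturated carbon bearing the former H8, the two hydroxyl groups and N2.

The two barriers are taken from the minimum at the reactant end of the path; one level serves throughout, B3LYP-D3(BJ)/def2-SVP in the gas phase, for geometries and harmonic frequencies too; in this class one molecule passes through the saddle point. To the electronic barrier is added the change in zero-point energy, the energy that a molecule's vibrations keep even at absolute zero. With zero-point energy the barrier of this step reads 64.9 kcal/mol, in electronic energy 69.4 kcal/mol: they differ by the correction, -4.5 kcal/mol. The class is counted over 46 steps: their median correction is -3.9 kcal/mol, and four in five of them fall between -4.9 kcal/mol and -3.4 kcal/mol; the step told here lies inside that range. On a further step of the class take 3.9 kcal/mol off the electronic barrier and keep a margin of 1.0 kcal/mol: that held in at least four of five counted steps. Applied here the rule yields 65.5 kcal/mol, the calculation 64.9 kcal/mol; that leaves 0.6 kcal/mol, which is inside the margin.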